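The task is to follow the reaction `C=C/[CH:5]=[N+:3](/C)[CH2-:7].OC[C:9]#[CH:2]>>C=C[C@H:5]1[N:3](C)[CH2:7][CH:2]=[C:9]1CO` from its reactant end to its product end, naming the bonds that change and locating the transition state on the path.

The ylide is `C=C/[CH:5]=[N+:3](\[CH2-:7])C`. Its nitrogen N3 carries a methyl group and a formal positive charge, and it is joined to C5 by a double bond and to C7 by a single bond. C5 carries a vinyl group and one hydrogen, and C7 is a methylene end with a formal negative charge. The alkyne is `[CH:2]#[C:9]CO`, with a triple bond between C9 and C2. C9 carries the hydroxymethyl group and C2 carries one hydrogen.

Comparing the two sides of the arrow, C5 has to bond to C9 and C7 to C2, so two bonds form, C5-C9 and C7-C2. C5-N3 drops to a single bond. C9-C2, drawn as a triple bond in the alkyne, is drawn as a double bond on the other side. The product is `C=C[C@@H:5]1[C:9](CO)=[CH:2][CH2:7][N:3]1C`. It holds a five-membered ring. N3 keeps its methyl group and has lost its formal charge, C5 keeps the vinyl group, and C9 keeps the hydroxymethyl group.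

The step drawn here, read from left to right, is a 1,3-dipolar cycloaddition of an azomethine ylide to an alkyne.

For what comes now, the level is B3LYP-D3(BJ)/def2-SVP in the gas phase, the energies are given in electronic energy and a barrier is counted from the complex of the two partners, unless something else is named. Bond orders are Wiberg bond orders in the IAO basis.

The atoms to look at are those of the two new bonds, C5 with C9 and C7 with C2: the point at 1% of the stretch of the path in which the bonds change has an electronic energy at B3LYP-D3(BJ)/def2-SVP in the gas phase of 2.0 kcal/mol above the complex of the two partners, with 2.85 Å for C5-C9 (bond order 0.06), 2.68 Å for C7-C2 (0.09).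

Where does the transition state lie? 23% of the stretch of the path in which the bonds change lies before the transition state.

How far have the bond changes come there? Judged by how far the bond changes have come at the transition state, 19% on average (under 40% early, over 60% late), the transition state is early; the per cent of the stretch says where it lies on the way, which is another measure.

How high does the transition state stand? The climb to it comes out as a 4.0 kcal/mol barrier at B3LYP-D3(BJ)/def2-SVP in the gas phase, in electronic energy, above the complex of the two partners, and as a 5.1 kcal/mol barrier at ωB97M-V/def2-TZVP//B3LYP-D3(BJ)/def2-SVP in the gas phase, in electronic energy, above the complex of the two partners.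

The path runs in one stage.

Then C5-C9 and C7-C2 are the bonds to read again: the point at 50% of the stretch of the path in which the bonds change has an electronic energy at B3LYP-D3(BJ)/def2-SVP in the gas phase of 6.6 kcal/mol below the complex of the two partners, with 2.37 Å for C5-C9 (bond order 0.42), 1.91 Å for C7-C2 (0.70).

The point at 50% of that stretch is not the path's end: its energy stands 65.8 kcal/mol above the minimum at the product end of the path. The step has a -72.4 kcal/mol reaction energy at B3LYP-D3(BJ)/def2-SVP in the gas phase, in electronic energy, between the minima at the two ends of the path.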